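Look first at what sits on the reacting atoms. In `C[C:4]#[N+:9][CH2-:5]` a methyl group stands on C4, N9 carries the formal positive charge, and C5 is a methylene end with the formal negative charge. In `CN(C)[CH:3]=[CH2:8]` the dimethylamino group stands on C3, while C8 is an unsubstituted methylene end. What has to happen? C4-C3 forms and C5-C8 forms, and a five-membered ring closes in `CC1=NCC[C@@H]1N(C)C`.

How high would you put the climb from the drawings alone? The forecaster reasoned that the ylide has a high-lying occupied orbital and should react most easily with electron-poor alkenes. It reasoned that the dimethylamino group feeds density into the alkene, so the orbital match should be mediocre. The forecaster thought that joining C4 to the amine-bearing C3 is the less favourable orientation, which should push the barrier up further. For the reaction energy, the forecaster argued that a high-energy dipole trading weak pi bonds for two carbon-carbon sigma bonds should release a great deal of energy.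

Now you need a convention: unless something else is named, an energy here is an electronic energy at ωB97M-V/def2-TZVP on geometries from B3LYP-D3(BJ)/def2-SVP in the gas phase, and a barrier is counted from the separated molecules. For this saddle point the calculation finds a barrier in electronic energy above the separated molecules at ωB97M-V/def2-TZVP//B3LYP-D3(BJ)/def2-SVP in the gas phase that comes to 11.3 kcal/mol. On the height of the climb, the blind forecast of 14.0 kcal/mol for the barrier in electronic energy above the separated molecules at ωB97M-V/def2-TZVP//B3LYP-D3(BJ)/def2-SVP in the gas phase was 2.7 kcal/mol too high. The product side is fixed by a reaction energy in electronic energy between the separate, relaxed molecules of the two sides at ωB97M-V/def2-TZVP//B3LYP-D3(BJ)/def2-SVP in the gas phase that comes to -72.7 kcal/mol. The blind forecast of -60.0 kcal/mol for the reaction energy in electronic energy between the separate, relaxed molecules of the two sides at ωB97M-V/def2-TZVP//B3LYP-D3(BJ)/def2-SVP in the gas phase was 12.7 kcal/mol too high.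

Which other numbers describe the same saddle point? Walk through the kinds of energy. With the vibrations included, going from electronic energy to electronic energy with zero-point energy at B3LYP-D3(BJ)/def2-SVP in the gas phase moves the barrier, counted from the separated molecules, by 0.9 kcal/mol, which counts as about the same. One kind further, going from electronic energy to enthalpy at B3LYP-D3(BJ)/def2-SVP in the gas phase moves the barrier, counted from the separated molecules, by 0.4 kcal/mol, which counts as about the same. The free energy of activation is the difference in free energy between the transition state and the chosen starting point, thermal and entropic terms included. Here going from electronic energy to free energy (harmonic, 1 atm) at B3LYP-D3(BJ)/def2-SVP in the gas phase raises the barrier, counted from the separated molecules, by 12.8 kcal/mol. With the other treatment of the low modes, going from electronic energy to free energy (low modes after Grimme, 1 atm) at B3LYP-D3(BJ)/def2-SVP in the gas phase raises the barrier, counted from the separated molecules, by 13.6 kcal/mol. Change the standard state, and you arrive at a barrier in free energy (harmonic, 1 M) above the separated molecules at ωB97M-V/def2-TZVP//B3LYP-D3(BJ)/def2-SVP in the gas phase that comes to 22.3 kcal/mol.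

From where do you count? The two partners can form a complex, and from there the same saddle point has a barrier in electronic energy above the complex of the two partners at ωB97M-V/def2-TZVP//B3LYP-D3(BJ)/def2-SVP in the gas phase that comes to 16.1 kcal/mol. As for the distance between the two zeros on the geometry level, counted from the complex of the two partners the barrier in electronic energy at B3LYP-D3(BJ)/def2-SVP in the gas phase is 5.9 kcal/mol higher than counted from the separated molecules. The depth of the complex is no sharp number here: in a double-zeta basis close partners borrow each other's basis functions, and that lowers both the complex and the transition state by a few kcal/mol against the separated molecules.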